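The bonds we have to make are marked on this drawing of the trifluoromethyl member, `Fc1ccc([C:6]#[N+:9][O-:5])cc1.C[C:2]#[C:3]C(F)(F)F>>C[c:2]1[c:6](-c2ccc(F)cc2)[n:9][o:5][c:3]1C(F)(F)F`: C6-C2 and O5-C3. Nothing comes apart entirely as drawn. The atoms of C6-N9 and C2-C3 stay bonded, as triple bonds in the two partners and as ring bonds in the product, and O5 stays attached to N9. One partner, `[O-:5][N+:9]#[C:6]c1ccc(F)cc1`, brings the three-atom chain of C6, N9 and O5. The other partner brings the two carbons C2 and C3. In all four members the reacting atoms form a ring of five atoms at the transition state, and we can walk round it on the board: C6, N9, O5, C3, C2.

What differs from member to member? The partner with the fluorophenyl ring on C6 stays the same throughout, and the methyl group on C2 stays as well. Only the group on C3 changes. The second partner is `C[C:2]#[C:3]C(F)(F)F` with the trifluoromethyl group, `C[C:2]#[C:3]CO` with the hydroxymethyl group, `C[C:2]#[C:3]Br` with the bromo group and `C[C:2]#[C:3]OC` with the methoxy group. That group stands directly on C3, the atom that receives O5. Its neighbour C2 is the atom that receives C6.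

We can sort the members by the atom that joins the group to C3. That atom is carbon in the trifluoromethyl and hydroxymethyl members, bromine in the bromo member and oxygen in the methoxy member. Within the carbon pair, the attached carbon bears three fluorine atoms in the trifluoromethyl member, and two hydrogens and a hydroxyl oxygen in the hydroxymethyl member. The products make the difference plain at the ring. In `CO[c:3]1[o:5][n:9][c:6](-c2ccc(F)cc2)[c:2]1C`, C3 carries two oxygen atoms, O5 and the methoxy oxygen. In `C[c:2]1[c:6](-c2ccc(F)cc2)[n:9][o:5][c:3]1Br`, C3 carries O5 and a bromine atom.

Now we write our questions on the board and leave them open. How high is the barrier for each member? Do the two members joined through carbon stand side by side? And which other quantity changes from member to member along with the barrier?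

One convention holds for everything that comes next: the level is ωB97M-V/def2-TZVP//B3LYP-D3(BJ)/def2-SVP in the gas phase and the energies are given in electronic energy, unless something else is named; a barrier is counted from the complex of the two partners.

How high, then, is the climb to the ring of five atoms? In rising order of the barrier in electronic energy above the complex of the two partners at ωB97M-V/def2-TZVP//B3LYP-D3(BJ)/def2-SVP in the gas phase: the trifluoromethyl member, 19.5 kcal/mol; the methoxy member, 21.3 kcal/mol, and the bromo member, 22.0 kcal/mol, and the hydroxymethyl member, 22.3 kcal/mol, about the same. The four barriers cover a range of 2.8 kcal/mol between the lowest and the highest value of the barrier in electronic energy above the complex of the two partners at ωB97M-V/def2-TZVP//B3LYP-D3(BJ)/def2-SVP in the gas phase in the series.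

We take one other quantity at a time, and we begin at the far end of the path. Beside the barriers on the board we now write in rising order of the reaction energy in electronic energy between the minima at the two ends of the path at ωB97M-V/def2-TZVP//B3LYP-D3(BJ)/def2-SVP in the gas phase: the methoxy member, -87.0 kcal/mol; the bromo member, -80.7 kcal/mol; the trifluoromethyl member, -77.0 kcal/mol; the hydroxymethyl member, -74.0 kcal/mol.

Next we move to the saddle point itself and ask how long the two new bonds are there. We set the two columns side by side. In rising order of the length of C6-C2 at the transition state: the hydroxymethyl member, 2.20 Å; the methoxy member, 2.24 Å, and the trifluoromethyl member, 2.26 Å, and the bromo member, 2.27 Å, about the same. In rising order of the length of O5-C3 at the transition state: the trifluoromethyl member, 2.23 Å; the bromo member, 2.29 Å; the hydroxymethyl member, 2.37 Å; the methoxy member, 2.46 Å.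

Distances alone leave us asking how far each member has travelled, and for that we fix our terms: by bond order is meant the Wiberg bond order in the IAO basis, by charge the IAO charge, at B3LYP-D3(BJ)/def2-SVP. For the place of the saddle point on the path, the transition state is early in all four members. Which of the two new bonds has come further within a given member? At the transition state of the trifluoromethyl member, C6-C2 and O5-C3 are about equally far along, and at the transition state of the bromo member, C6-C2 and O5-C3 are about equally far along.

The remaining column is the charge, and we walk along the atoms around the varied group. We begin at C3, the atom that bears that group: in rising order of the charge on C3 at the transition state: the bromo member, -0.17 e; the trifluoromethyl member, -0.09 e; the hydroxymethyl member, -0.02 e; the methoxy member, 0.16 e. The atom opposite C3 in the new bond is O5: in rising order of the charge on O5 at the transition state: the methoxy member, -0.37 e, and the hydroxymethyl member, -0.35 e, about the same; the bromo member, -0.30 e, and the trifluoromethyl member, -0.29 e, about the same. The neighbour of C3 that carries the methyl group is C2: in rising order of the charge on C2 at the transition state: the methoxy member, -0.16 e; the bromo member, -0.08 e, and the hydroxymethyl member, -0.07 e, about the same; the trifluoromethyl member, -0.02 e.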